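In `COc1ccccc1[B@@H-:3](C)[N+:1](C)=[CH2:5]>>COc1ccccc1[B:3](C)[N:1](C)[CH3:5]`, the bond H3-C5 has to be made and the bond B3-H3 has to be broken. The drawn structures give the rest of the setting. On the left, B3 carries H3, a methyl group, N1 and an aryl ring with a methoxy group on the ring carbon next to the one bound to B3. B3 bears a formal negative charge and N1 a formal positive one. N1 also carries a methyl group and a double bond to the methylene carbon C5. On the right, both formal charges are gone, B3 is three-coordinate, and C5 has become a methyl group on N1, so C5-N1 drops to a single bond.

The step drawn here, read from left to right, is a hydride shift from boron to carbon in the Lewis adduct of a borane and an imine. The step starts from the Lewis adduct of the borane and the imine, and the B-N bond stays; the saddle point and the path are computed here for that adduct alone, in the gas phase.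

Three questions stand open. How high is the saddle point that separates these two structures? How far does that height depend on the method used for the energies, with the structures held as they are? And where does the step end in energy relative to its start?

The same saddle point can carry several correct numbers, and a barrier means something definite once its terms are fixed. Here energies are given in electronic energy at ωB97M-V/def2-TZVP//B3LYP-D3(BJ)/def2-SVP in the gas phase and a barrier is counted from the reactant at its lowest located minimum, unless something else is named. In the calculation, the step has to pass a 28.8 kcal/mol barrier at ωB97M-V/def2-TZVP//B3LYP-D3(BJ)/def2-SVP in the gas phase, in electronic energy, above the reactant at its lowest located minimum.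

The structures can stay put while the method for the energy changes. Set side by side, keeping the structures of the saddle point and of the minima on both sides as B3LYP-D3(BJ)/def2-SVP gave them, the barrier in electronic energy above the reactant at its lowest located minimum in the gas phase is 29.6 kcal/mol at B3LYP-D3(BJ)/def2-SVP, 29.2 kcal/mol at M06-2X/def2-TZVP, 28.2 kcal/mol at PBE0-D3(BJ)/def2-SVP, 29.4 kcal/mol at ωB97X-D/6-311+G(d,p) and 28.8 kcal/mol at ωB97M-V/def2-TZVP. Each of these values can also be read against the level that supplied the geometries. For the first comparison, going from B3LYP-D3(BJ)/def2-SVP to M06-2X/def2-TZVP//B3LYP-D3(BJ)/def2-SVP, in electronic energy in the gas phase, moves the barrier, counted from the reactant at its lowest located minimum, by 0.4 kcal/mol: the two values count as about the same. For the second, going from B3LYP-D3(BJ)/def2-SVP to PBE0-D3(BJ)/def2-SVP//B3LYP-D3(BJ)/def2-SVP, in electronic energy in the gas phase, lowers the barrier, counted from the reactant at its lowest located minimum, by 1.4 kcal/mol. For the third, going from B3LYP-D3(BJ)/def2-SVP to ωB97X-D/6-311+G(d,p)//B3LYP-D3(BJ)/def2-SVP, in electronic energy in the gas phase, moves the barrier, counted from the reactant at its lowest located minimum, by 0.2 kcal/mol: the two values count as about the same.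

What remains is the other end of the path, the structure in which the former H3 is bound to C5. The computed path ends with a reaction energy of -32.3 kcal/mol at ωB97M-V/def2-TZVP//B3LYP-D3(BJ)/def2-SVP in the gas phase, in electronic energy, between the minima at the two ends of the path. The calculation also yields a reaction energy of -33.3 kcal/mol at B3LYP-D3(BJ)/def2-SVP in the gas phase, in electronic energy, between the minima at the two ends of the path.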